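I start with the frontier orbitals of the two molecules in `FC[C:6](CF)=[O+:3][O-:2].FC(F)(F)c1cccc(C[OH:7])c1>>FC[C:6](CF)([O:3][OH:2])[O:7]Cc1cccc(C(F)(F)F)c1`. Partner A is `[O-:2][O+:3]=[C:6](CF)CF`, which bears O2, O3 and C6, and partner B is `[OH:7]Cc1cccc(C(F)(F)F)c1`, which bears H7 and O7. Partner A has the HOMO of partner A at -6.7 eV at B3LYP-D3(BJ)/def2-SVP and the LUMO of partner A at -2.3 eV at B3LYP-D3(BJ)/def2-SVP. Partner B has the HOMO of partner B at -7.2 eV at B3LYP-D3(BJ)/def2-SVP and the LUMO of partner B at -1.1 eV at B3LYP-D3(BJ)/def2-SVP. Which filled orbital faces which empty one across the smallest gap? Pairing them off, the gap from the HOMO of partner B to the LUMO of partner A at B3LYP-D3(BJ)/def2-SVP, 4.9 eV, is smaller than the gap from the HOMO of partner A to the LUMO of partner B at B3LYP-D3(BJ)/def2-SVP, 5.6 eV. I note that and move on.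

As drawn, from left to right, this step is an addition of the O-H bond of a single water or alcohol molecule across a carbonyl oxide, computed in the gas phase.

Now I read the structures. C6 carries two fluoromethyl groups and is double-bonded to O3. O3 has the formal plus charge and is joined to O2, which has the formal minus charge. In partner B, O7 carries H7 and a methylene group, and that methylene is joined to a ring with a trifluoromethyl group. Two bonds form: C6-O7 and O2-H7. One breaks: O7-H7. C6-O3 drops to a single bond. H7 therefore has to travel from O7 to O2. Three questions, then. Does all this happen in one stretch? How long are the bonds at the saddle point? How far has each come?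

I take them in turn. A note on terms: by bond order is meant the Wiberg bond order in the IAO basis, by charge the IAO charge, at B3LYP-D3(BJ)/def2-SVP. Along the path the bonds change in one stage. Along the path O2-H7 and O7-H7 change together. The optimised structure has 2.02 Å for C6-O7 and 1.39 Å for O2-H7 and 1.10 Å for O7-H7 at the transition state. At the transition state, O2-H7 and O7-H7 are about equally far along. The bond order of C6-O7 at the transition state, 0.33, and that of O2-H7, 0.32, are about the same. The three forming and breaking bonds have made 28% of their change in bond order on average at the transition state. On its place along the path, the saddle point is early.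

Back to the orbitals. Which partner gives electrons? Partner B has given up 0.04 e of charge at the transition state. The oxygen O7 starts with a charge of -0.57 e on O7 at the reactant end of the path and reaches a charge of -0.49 e on O7 at the transition state.

What does it cost to bend each partner into shape? I need energies now. Energies are given in electronic energy at ωB97M-V/def2-TZVP//B3LYP-D3(BJ)/def2-SVP in the gas phase and a barrier is counted from the separated molecules, unless something else is named. The electronic distortion energy of partner B at B3LYP-D3(BJ)/def2-SVP in the gas phase, 10.8 kcal/mol, is smaller than that of partner A, 16.2 kcal/mol. Against that cost stands an electronic interaction energy of -37.5 kcal/mol between the two distorted partners at the transition state at B3LYP-D3(BJ)/def2-SVP in the gas phase.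

How high is the barrier? The calculation gives a barrier of 10.6 kcal/mol at ωB97M-V/def2-TZVP//B3LYP-D3(BJ)/def2-SVP in the gas phase, in electronic energy, above the complex of the two partners. For the same saddle point I also have a barrier of -6.4 kcal/mol at ωB97M-V/def2-TZVP//B3LYP-D3(BJ)/def2-SVP in the gas phase, in electronic energy, above the separated molecules. Counted from the separated molecules this barrier is negative: the two first bind to a complex 17.0 kcal/mol below them, and the saddle point still lies below where they started.

Where does the step end? It ends in `OOC(CF)(CF)OCc1cccc(C(F)(F)F)c1`, with a -48.9 kcal/mol reaction energy at ωB97M-V/def2-TZVP//B3LYP-D3(BJ)/def2-SVP in the gas phase, in electronic energy, between the separate, relaxed molecules of the two sides.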